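`O(C)c1cc2c[c:6]([C:2](=[O:3])[N:1]([CH2:4]Cn3cncc3)[CH3:5])[s:7]c2cc1`

The part that moves is the bond C2-N1, and your question is what it costs to turn it. Here is the molecule: `O(C)c1cc2c[c:6]([C:2](=[O:3])[N:1]([CH2:4]Cn3cncc3)[CH3:5])[s:7]c2cc1`

No bond forms or breaks: this is a rotation about the bond from carbon to nitrogen of a tertiary amide. On N1 sit the methyl group C5 and the methylene C4, and from C4 another methylene leads on to a nitrogen of an imidazole ring. C2 carries O3 and is bonded to C6, a ring carbon beside S7 of a benzothiophene, whose benzene ring bears a methoxy group. OrbMol v2 (a neural network potential) provided the energies and structures.

The drawing leaves several things open. Which group on N1 faces O3 at each end of the motion? Where do those groups go on the way over? Does the axis stretch, and does N1 keep its shape? Does the benzothiophene stay still while the amide goes round? What does the passage cost, and do the two ends lie level?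

Begin with the groups on N1. C4 and C5 trade places: C4 is on the side of O3 before the turn, C5 after the turn. At the transition state both groups on N1 lean toward O3, one on each face of the carbonyl plane. The torsion angle O3-C2-N1-C5 reads 66° at the transition state, against about 165° before the turn and about 0° after the turn. The dihedral angle O3-C2-N1-C4 is about -5° before the turn, -64° at the saddle and about -160° after the turn.

Now look at the axis and its neighbours. C2-N1 is 1.36 Å before the turn, 1.44 Å at the saddle point and 1.37 Å after the turn. C2-O3 passes from 1.22 Å through 1.21 Å at the saddle to 1.22 Å. The sum of the three bond angles at N1 reads about 340° in the transition state, against 359° before the turn and 356° after the turn.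

The aromatic side takes part as well. A turn about C6-C2 comes with the motion. The twist about C6-C2 (zero when flat) reads about 0° at the transition state, against about 35° before the turn and about 50° after the turn. OrbMol v2 was built to copy ωB97M-V with def2-TZVPD.

That leaves the energies, which answer your question. Barriers count from the starting minimum, in gas-phase electronic energy, if nothing else is said. The molecule makes a climb of 12.8 kcal/mol in electronic energy to the saddle point, and with heat and entropy counted the passage carries a free energy barrier of 12.7 kcal/mol at 298 K and one atmosphere (Grimme's treatment of low modes). A single starting conformer lies behind the barrier. The end lies at 0.7 kcal/mol in electronic energy against the start, which counts as level. In free energy at 298 K, end minus start is -0.2 kcal/mol. Only one of the two ways over the top was computed.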